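Seeing an allyl group and a vinyl group joined through one oxygen, the forecaster thought of a shift in which the two carbon ends would bond while the ether link opens. The starting ether is `C/[CH:7]=[CH:5]\[CH2:9][O:3]/[CH:8]=[CH:6]/C1CCCC1` and the aldehyde it gives is `C[C@@H:7]([CH:5]=[CH2:9])[C@H:6](C1CCCC1)[CH:8]=[O:3]`. As drawn, C6-C7 forms and O3-C9 breaks. C8-O3 rises to a double bond, and so does C9-C5. C6-C8 drops to a single bond, and C5-C7 does likewise. C7 carries a methyl group and C6 carries a cyclopentyl ring of five carbons.

The forecaster reasoned that the two alkyl groups at the ends that join would push the barrier somewhat above that of the unsubstituted ether. It reasoned that an ordered cyclic arrangement, set against a flexible open chain, would add an entropy cost on top of the enthalpy. The forecaster argued that the new aldehyde should pull the step strongly toward product, and it concluded that the transition state would therefore look like the reactant, that is, early. For the geometry, the forecaster pictured a carbon-carbon contact that would still be long. The forecaster expected the carbon-oxygen bond to be stretched only partly.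

Now to the optimised saddle point. The reacting atoms C7, C5, C9, O3, C8 and C6 make a ring of six atoms in a chair, and the structure carries a single imaginary frequency of 393i cm-1. The ends that have to meet come first: the geometry shows a C6-C7 distance of 2.41 Å at the transition state, against a C6-C7 distance of 1.56 Å at the product end of the path. On this contact, the blind forecast of 2.22 Å for C6-C7 at the transition state was 0.19 Å too short. The ether link is the other bond to look at. It starts with an O3-C9 distance of 1.42 Å at the reactant end of the path and reaches an O3-C9 distance of 1.96 Å at the transition state. The forecast of 1.92 Å for O3-C9 was 0.04 Å too short, which counts as a hit.

Lengths alone do not tell how much bonding is left, and for that a convention is needed: by bond order is meant the Wiberg bond order in the IAO basis, by charge the IAO charge, at B3LYP-D3(BJ)/def2-SVP. By that count the new link has a bond order of 0.28 for C6-C7 at the transition state, and the ether link keeps a bond order of 0.40 for O3-C9. The four bonds around the rest of the ring can be read in the same way. The analysis assigns a bond order of 1.41 for C8-O3 and a bond order of 1.41 for C9-C5. The two former double bonds show a bond order of 1.48 for C6-C8 and a bond order of 1.50 for C5-C7. Oxygen is worth a glance as well, with a charge of -0.33 e on O3 at the reactant end of the path and a charge of -0.42 e on O3 at the transition state.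

How high is the climb? A word on conventions: energies are given in free energy (harmonic, 1 atm) at ωB97X-D/def2-TZVP//B3LYP-D3(BJ)/def2-SVP in the gas phase, unless something else is named, and a barrier is counted from the minimum at the reactant end of the path. The step ends with a reaction energy in free energy (harmonic, 1 atm) between the minima at the two ends of the path at ωB97X-D/def2-TZVP//B3LYP-D3(BJ)/def2-SVP in the gas phase that comes to -15.2 kcal/mol. To get there the molecule has to cross a 32.2 kcal/mol barrier in free energy (harmonic, 1 atm) above the minimum at the reactant end of the path at ωB97X-D/def2-TZVP//B3LYP-D3(BJ)/def2-SVP in the gas phase. Set against that figure, the blind forecast of 29.0 kcal/mol for the barrier in free energy (harmonic, 1 atm) above the minimum at the reactant end of the path at ωB97X-D/def2-TZVP//B3LYP-D3(BJ)/def2-SVP in the gas phase was 3.2 kcal/mol too low.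

What remains is where on the path the saddle point stands. Expressed as progress, C6-C7 has covered 29% of the way to its product bond order at the transition state, while O3-C9 has covered 57% of the way to its product bond order. In the calculation on average the two forming and breaking bonds stand at 43% of their change in bond order. As to its position, the blind forecast that the transition state would be early does not hold: the transition state is central.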